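`C[C:2](=[NH:1])[O:8][CH2:5]/[CH:6]=[CH:7]/c1ccccc1Cl`

Two bonds carry this step, N1-C7 and O8-C5, and you can read both off the drawing: `C[C:2](=[NH:1])[O:8][CH2:5]/[CH:6]=[CH:7]/c1ccccc1Cl>>C[C:2]([NH:1][C@@H:7](c1ccccc1Cl)[CH:6]=[CH2:5])=[O:8]`. N1-C7 forms and O8-C5 breaks. As drawn, from left to right, this step is a [3,3]-sigmatropic rearrangement of an allylic imidate to an amide (the Overman type). Look at the left side. C2 bears a methyl group, a double bond to N1 and a single bond to O8. O8 leads on to the methylene carbon C5, C5 is joined to C6, C6 carries a double bond to C7, and C7 holds the chlorophenyl ring. What about the right side? N1 now sits on C7, and C2 carries a double bond to O8. The drawing shows further changes: C2-O8 rises to a double bond and C5-C6 rises to a double bond, while N1-C2 drops to a single bond and C6-C7 drops to a single bond. At the transition state N1, C2, O8, C5, C6 and C7 form a ring of six atoms, a chair.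

So how high is the barrier of this step? And what do you mean by the barrier: from which zero do you count, at which level, in which medium? One saddle point can carry several correct numbers, so let us take them in turn. For what comes next, what follows is electronic energy at ωB97M-V/def2-TZVP on geometries from B3LYP-D3(BJ)/def2-SVP in the gas phase, with each barrier counted from the reactant at its lowest located minimum, wherever nothing else is named. On that count the climb over the saddle point is a barrier of 41.3 kcal/mol above the reactant at its lowest located minimum, in electronic energy at ωB97M-V/def2-TZVP//B3LYP-D3(BJ)/def2-SVP in the gas phase.

Where else can you start counting? You have a second starting point, the minimum at the reactant end of the path. Taken from that minimum, the step has a barrier of 40.5 kcal/mol above the minimum at the reactant end of the path, in electronic energy at ωB97M-V/def2-TZVP//B3LYP-D3(BJ)/def2-SVP in the gas phase.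

Now keep the geometries and change the level. Keeping the structures of the saddle point and of the minima on both sides as B3LYP-D3(BJ)/def2-SVP gave them, the barrier in electronic energy above the reactant at its lowest located minimum in the gas phase is 36.1 kcal/mol at B3LYP-D3(BJ)/def2-SVP, 40.2 kcal/mol at PBE0-D3(BJ)/def2-SVP, 41.9 kcal/mol at ωB97X-D/def2-TZVP and 41.3 kcal/mol at ωB97M-V/def2-TZVP. How far does each stand from the level that made the geometries? For the second level in that row, with B3LYP-D3(BJ)/def2-SVP as the reference, PBE0-D3(BJ)/def2-SVP//B3LYP-D3(BJ)/def2-SVP gives a barrier, counted from the reactant at its lowest located minimum, that is 4.1 kcal/mol higher, in electronic energy in the gas phase. For the third, with B3LYP-D3(BJ)/def2-SVP as the reference, ωB97X-D/def2-TZVP//B3LYP-D3(BJ)/def2-SVP gives a barrier, counted from the reactant at its lowest located minimum, that is 5.8 kcal/mol higher, in electronic energy in the gas phase.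

Does the medium count? Each of two solvents comes in two continuum models. The barrier, counted from the reactant at its lowest located minimum, falls by 2.2 kcal/mol on the way from the gas phase into a conductor-like polarizable continuum model of acetonitrile, at B3LYP-D3(BJ)/def2-SVP, in electronic energy. In the second model of that solvent, the barrier, counted from the reactant at its lowest located minimum, falls by 1.6 kcal/mol on the way from the gas phase into the SMD (solvation model based on density) continuum model of acetonitrile, at B3LYP-D3(BJ)/def2-SVP, in electronic energy. What of the other solvent? The barrier, counted from the reactant at its lowest located minimum, falls by 1.2 kcal/mol on the way from the gas phase into a conductor-like polarizable continuum model of toluene, at B3LYP-D3(BJ)/def2-SVP, in electronic energy. In its second model, the barrier, counted from the reactant at its lowest located minimum, moves by 0.5 kcal/mol on the way from the gas phase into the SMD (solvation model based on density) continuum model of toluene, at B3LYP-D3(BJ)/def2-SVP, in electronic energy: the two values count as about the same.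

Where does the step lead? The path shows a reaction energy that comes to -14.0 kcal/mol between the minima at the two ends of the path, in electronic energy at B3LYP-D3(BJ)/def2-SVP in the gas phase. The step has a reaction energy that comes to -13.6 kcal/mol between the minima at the two ends of the path, in electronic energy at ωB97M-V/def2-TZVP//B3LYP-D3(BJ)/def2-SVP in the gas phase.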